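Notes to self on this step: `c1ccc(O/[CH:1]=[CH:7]/[O:4][CH2:3][C:6]#[CH:9])cc1>>c1ccc(O[C@@H:1]([CH:9]=[C:6]=[CH2:3])[CH:7]=[O:4])cc1`.

The forecaster pictured a single transition state with no intermediate, with all the atoms of the cyclic array moving in one go. As drawn, from left to right, this step is a propargyl Claisen-type [3,3]-sigmatropic rearrangement to an allene.

Before going further, here is what the drawing itself says. A phenoxy group sits on C1, and C1 is double-bonded to C7. C7 carries O4, and O4 leads through the methylene carbon C3 to the alkyne carbons C6 and C9, with C9 at the terminus. Going across to the product, O4-C3 breaks and C1-C9 forms. C7-O4 rises to a double bond. That gives an aldehyde. C1-C7 drops to a single bond. C3-C6 rises to a double bond, and C6-C9 goes from triple to double. That leaves an allene with C6 at its centre. C1 then carries the phenoxy group, the aldehyde carbon and one end of the allene. The phenyl ring keeps its bonds as drawn.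

Back to the forecaster. It reasoned that the phenoxy oxygen on C1 would stabilize positive character at C1. The forecaster reasoned that this would favour a slightly dissociative transition state. It expected O4-C3 to be further along in breaking than C1-C9 in forming. The forecaster argued that the slide from alkyne to allene would cost a bit of energy. It thought the barrier would come mostly from the partial loss of bonding around the cyclic array. From there it guessed a barrier and a distance for each of C1-C9 and O4-C3. The forecaster concluded that the transition state should be central, roughly midway in bond-order terms.

Now the calculation, taking the climb first. Barriers are counted from the minimum at the reactant end of the path; unless something else is named they are given in free energy (harmonic, 1 M), in the gas phase, at ωB97M-V/def2-TZVP//B3LYP-D3(BJ)/def2-SVP. For this step the calculation gives a barrier in free energy (harmonic, 1 M) above the minimum at the reactant end of the path at ωB97M-V/def2-TZVP//B3LYP-D3(BJ)/def2-SVP in the gas phase that comes to 29.4 kcal/mol. The blind forecast of 28.5 kcal/mol for the barrier in free energy (harmonic, 1 M) above the minimum at the reactant end of the path at ωB97M-V/def2-TZVP//B3LYP-D3(BJ)/def2-SVP in the gas phase came out 0.9 kcal/mol too low, which counts as a hit. The whole step carries a reaction energy in free energy (harmonic, 1 M) between the minima at the two ends of the path at ωB97M-V/def2-TZVP//B3LYP-D3(BJ)/def2-SVP in the gas phase that comes to -24.1 kcal/mol.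

Next comes the geometry. The reacting atoms form a ring of six atoms at the transition state: C1, C7, O4, C3, C6 and C9. For the bond that breaks, the optimised structures have O4-C3 at 1.42 Å at the reactant end of the path and O4-C3 at 1.85 Å at the transition state. The forecast of 1.93 Å for O4-C3 came out 0.08 Å too long, which counts as a hit. The bond that forms has C1-C9 at 1.51 Å at the product end of the path and C1-C9 at 2.30 Å at the transition state. The forecast of 2.30 Å for C1-C9 came out exactly right, which counts as a hit.

Then the electronic side of the same structures. The bond orders are of Wiberg's kind, in the IAO basis and the charges are IAO charges, at B3LYP-D3(BJ)/def2-SVP. Oxygen in the breaking bond appears as O4 with a charge of -0.33 e at the reactant end of the path and O4 with a charge of -0.40 e at the transition state. Its carbon partner appears as C3 with a charge of -0.05 e at the reactant end of the path and C3 with a charge of -0.14 e at the transition state.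

Bond orders next, going round the ring. The two bonds marked in the drawing carry a bond order of 0.27 for C1-C9 and a bond order of 0.48 for O4-C3. On the vinyl side stand a bond order of 1.38 for C7-O4 and a bond order of 1.44 for C1-C7. On the alkyne side stand a bond order of 1.37 for C3-C6 and a bond order of 2.47 for C6-C9.

Last question for these notes: how far along is the step at its saddle? C1-C9 stands at 28% of its change in bond order, and O4-C3 stands at 49% of its change in bond order. On average the two forming and breaking bonds stand at 38% of their change in bond order. The calculation also has a synchronicity of 0.72 at the transition state. At the transition state, C1-C9 is less advanced than O4-C3. Along the path the bonds change in one stage. The blind forecast that the transition state would be central does not hold: this is an early transition state.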